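Which groups sit on the reacting atoms of `C[C:5]([O:1][C@H:9](c1cccc(F)c1)[CH:8]=[CH2:7])=[CH2:3]>>C[C:5](=[O:1])[CH2:3][CH2:7]/[CH:8]=[CH:9]\c1cccc(F)c1`? C5 carries a methyl group beside O1 and the methylene end C3. C9 carries a fluorophenyl group, a hydrogen, O1 and C8, and C8 is joined by its double bond to the methylene end C7.

As drawn, from left to right, this step is a Claisen-type [3,3]-sigmatropic rearrangement of an allyl vinyl or allyl aryl ether, sulfide or amine.

Which bonds change? C3-C7 forms and O1-C9 breaks. C5-O1 rises to a double bond, and C9-C8 gains double-bond character. C3-C5 and C8-C7 each drop to a single bond. The alkene of the product carries the fluorophenyl group cis to the chain on C8. At the transition state the reacting atoms form a ring of six atoms in a boat.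

What might one guess from these structures alone? The forecaster reasoned that the fluorophenyl group on C9 would stabilize the partial positive or radical character developing there and lower the barrier. The boat should add eclipsing interactions across the ring and so put the barrier above that of a chair. The forecaster argued that trading a carbon-carbon double bond and an ether for a carbon-oxygen double bond and a new carbon-carbon single bond would make the step clearly downhill. The methyl ketone should strengthen that drive, and the less stable cis alkene should temper it.

How high is the saddle point? From here on, energies are given in electronic energy at ωB97M-V/def2-TZVP//B3LYP-D3(BJ)/def2-SVP in the gas phase and a barrier is counted from the reactant at its lowest located minimum, unless something else is named. The climb comes to a barrier of 35.6 kcal/mol in electronic energy above the reactant at its lowest located minimum at ωB97M-V/def2-TZVP//B3LYP-D3(BJ)/def2-SVP in the gas phase. The blind forecast of 32.0 kcal/mol for the barrier in electronic energy above the reactant at its lowest located minimum at ωB97M-V/def2-TZVP//B3LYP-D3(BJ)/def2-SVP in the gas phase turned out 3.6 kcal/mol too low.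

What do the other kinds of energy give? Zero-point energy is the vibrational energy that a molecule keeps even in its lowest state. With this term the saddle point has a barrier of 34.3 kcal/mol in electronic energy with zero-point energy above the reactant at its lowest located minimum at ωB97M-V/def2-TZVP//B3LYP-D3(BJ)/def2-SVP in the gas phase. Enthalpy gives a barrier of 33.9 kcal/mol in enthalpy above the reactant at its lowest located minimum at ωB97M-V/def2-TZVP//B3LYP-D3(BJ)/def2-SVP in the gas phase. Free energy gives a barrier of 35.1 kcal/mol in free energy (harmonic, 1 atm) above the reactant at its lowest located minimum at ωB97M-V/def2-TZVP//B3LYP-D3(BJ)/def2-SVP in the gas phase. Going from electronic energy to free energy (harmonic, 1 atm) at B3LYP-D3(BJ)/def2-SVP in the gas phase moves the barrier, counted from the reactant at its lowest located minimum, by 0.5 kcal/mol: the two values count as about the same. The treatment of the low modes gives a barrier of 34.7 kcal/mol in free energy (low modes after Grimme, 1 atm) above the reactant at its lowest located minimum at ωB97M-V/def2-TZVP//B3LYP-D3(BJ)/def2-SVP in the gas phase. The change of standard state gives a barrier of 35.1 kcal/mol in free energy (harmonic, 1 M) above the reactant at its lowest located minimum at ωB97M-V/def2-TZVP//B3LYP-D3(BJ)/def2-SVP in the gas phase and a barrier of 34.7 kcal/mol in free energy (low modes after Grimme, 1 M) above the reactant at its lowest located minimum at ωB97M-V/def2-TZVP//B3LYP-D3(BJ)/def2-SVP in the gas phase.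

From where is the climb counted? The minimum at the reactant end of the path is a starting point of its own. Counted from there, the step has a barrier of 30.3 kcal/mol in electronic energy above the minimum at the reactant end of the path at ωB97M-V/def2-TZVP//B3LYP-D3(BJ)/def2-SVP in the gas phase.

Where does the step lead? The path has a -22.5 kcal/mol reaction energy in electronic energy between the minima at the two ends of the path at ωB97M-V/def2-TZVP//B3LYP-D3(BJ)/def2-SVP in the gas phase. It also has a -23.1 kcal/mol reaction energy in electronic energy between the minima at the two ends of the path at B3LYP-D3(BJ)/def2-SVP in the gas phase. The calculation finds a -20.1 kcal/mol reaction energy in electronic energy between the reactant and the product, each at its lowest located minimum at ωB97M-V/def2-TZVP//B3LYP-D3(BJ)/def2-SVP in the gas phase. The blind forecast of -19.0 kcal/mol for the reaction energy in electronic energy between the reactant and the product, each at its lowest located minimum at ωB97M-V/def2-TZVP//B3LYP-D3(BJ)/def2-SVP in the gas phase turned out 1.1 kcal/mol too high, which counts as a hit.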